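`C[B:4](C)[C@@H:5]1[CH:6]=[CH:1][C:7](c2cc(F)cc(F)c2)=[CH:9]1`

A boron atom, B4, with two methyl groups on it sits on C5 of a five-membered carbon ring; C5 also bears one hydrogen, and its ring neighbour C6 bears one hydrogen and stands in a double bond to C1: `C[B:4](C)[C@@H:5]1[CH:6]=[CH:1][C:7](c2cc(F)cc(F)c2)=[CH:9]1>>C[B:4](C)[C@H:6]1[CH:5]=[CH:9][C:7](c2cc(F)cc(F)c2)=[CH:1]1`. As drawn, from left to right, this step is a [1,5]-sigmatropic shift of a boryl group around a cyclopentadiene ring. The two sides of this step are mirror images of one molecule, which a drawing without stereo marks does not show: the step is degenerate.

C5 is the one ring carbon with four single bonds, and it is joined to C6 on one side and to C9 on the other. The other double bond of the ring is C7-C9, and the single bond C1-C7 links the two double bonds. C7 carries the aryl group, a phenyl ring with two fluorines, each meta to the point of attachment; C1 and C9 bear one hydrogen each. B4 has three bonds, to the two methyl carbons and to C5. In the step B4-C5 breaks and B4-C6 forms, with the boron passing between two ring carbons that are directly bonded. C6-C1 drops to a single bond, C7-C9 drops to a single bond, C5-C9 rises to a double bond, and C1-C7 rises to a double bond. The product bears B4 and a hydrogen on C6, which is now the ring carbon with four single bonds, and C5 bears one hydrogen in the new double bond to C9.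

Barriers from the reactant at its lowest located minimum, in electronic energy, in the gas phase, on geometries optimised at B3LYP-D3(BJ)/def2-SVP. At B3LYP/def2-SVP this step's barrier is 4.8 kcal/mol, at B3LYP-D3(BJ)/def2-SVP 4.5 kcal/mol: a move by -0.3 kcal/mol. The moves of 92 steps computed alike in its class have the median +0.1 kcal/mol; the middle eight tenths reach from -0.9 kcal/mol to +0.8 kcal/mol: this step lies inside that span. At +0.1 kcal/mol the class's median move adds little, so the allowance matters most; the B3LYP-D3(BJ)/def2-SVP barrier of a next step computed alike is estimated from its B3LYP/def2-SVP barrier by adding the class's median, and 1.0 kcal/mol is the allowance: in eight of ten cases or more a counted step stayed within the allowance. Before anything is added, this step's two barriers stand 0.3 kcal/mol apart; the sum with the median, 4.9 kcal/mol, is 0.4 kcal/mol off, within the allowance; here the barrier at B3LYP/def2-SVP taken as it is lies nearer than the sum. This step is not among the 92 steps counted.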